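In `[NH:5]=[NH:6]` each of the two nitrogens carries one hydrogen, H5 on N5 and H6 on N6, and N5 and N6 are joined by a double bond. In `N#Cc1cccc([CH:9]=[O:8])c1` the carbonyl carbon C9 stands on a ring and holds one hydrogen of its own, with O8 doubly bonded to it. The cyano group sits on the same ring, meta to the carbonyl group.

The reaction as drawn is `[NH:5]=[NH:6].N#Cc1cccc([CH:9]=[O:8])c1>>N#Cc1cccc([CH2:9][OH:8])c1.[N:5]#[N:6]`. As drawn, from left to right, this step is a transfer of two hydrogens from cis-diimide to a carbonyl group.

Which bonds change? H5-C9 and H6-O8 form, and H5-N5 and N6-H6 break. The drawing also shows N5-N6 as a triple bond in `N#N` and C9-O8 as a single bond in `N#Cc1cccc(CO)c1`.

What should this cost? From the structures one would expect H5-N5 and N6-H6 to stretch at once while the carbon-oxygen double bond is being broken, and that should make the step cost energy. The forecaster reasoned that the polar carbonyl would ease this, with H6 going as a proton to O8 and H5 as a hydride-like hydrogen to C9. The cyano group should make C9 more electrophilic and bring the barrier down somewhat.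

The forecaster expected N6-H6 to break earlier than H5-N5. O8 should already interact with H6 in the complex, and the transfer to C9 should be the more demanding one.

The forecaster judged the transition state to be central. The strong release of energy should pull it toward the reactant side, but the stretching of both bonds to nitrogen should keep it from being very early. The forecaster pictured a single saddle point with no intermediate, so the path should run in one stage.

Now the calculation. Unless something else is named, an energy here is an electronic energy at B3LYP-D3(BJ)/def2-SVP in the gas phase, and a barrier is counted from the complex of the two partners. The bond orders are of Wiberg's kind, in the IAO basis and the charges are IAO charges.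

Where does the transition state lie? The transition state comes at 23% of the stretch of the path in which the bonds change. The blind forecast that the transition state would be central does not hold: the four forming and breaking bonds have made 20% of their change in bond order at the transition state, on average: by that measure (under 40% early, over 60% late) it is early; where it lies on the way, in per cent of the stretch, is another measure. The atoms to watch at that point are H5 and H6: 23% into the stretch of the path in which the bonds change, the electronic energy at B3LYP-D3(BJ)/def2-SVP in the gas phase stands at 1.4 kcal/mol above the complex of the two partners; H5-C9 is 1.62 Å long (bond order 0.21), H6-O8 is 1.39 Å long (0.26), H5-N5 is 1.15 Å long (0.69), N6-H6 is 1.15 Å long (0.63).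

How high is the climb? In the calculation it comes out as a barrier in electronic energy above the complex of the two partners at ωB97M-V/def2-TZVP//B3LYP-D3(BJ)/def2-SVP in the gas phase that comes to 5.4 kcal/mol, beside a barrier in electronic energy above the complex of the two partners at B3LYP-D3(BJ)/def2-SVP in the gas phase that comes to 1.4 kcal/mol. The blind forecast of 23.0 kcal/mol for the barrier in electronic energy above the complex of the two partners at B3LYP-D3(BJ)/def2-SVP in the gas phase was 21.6 kcal/mol too high.

Do the bonds change together or one after the other? Along the path H6-O8 and H5-C9 change together. As for the sequence of the two bonds to nitrogen, the blind forecast that N6-H6 would change before H5-N5 along the path meets numbers that point both ways: the bond orders at the transition state lean for it, with N6-H6 ahead, but H5-N5 is marginally ahead further along, and neither leads by enough on every measure for a firm call. The forecast that the path would run in one stage holds: the path has a single stage.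

The next place to read concerns H5-C9 and H6-O8, with H5-N5 and N6-H6 beside them: 51% into the stretch of the path in which the bonds change, the electronic energy at B3LYP-D3(BJ)/def2-SVP in the gas phase stands at 27.9 kcal/mol below the complex of the two partners; H5-C9 is 1.16 Å long (bond order 0.75), H6-O8 is 0.98 Å long (0.72), H5-N5 is 1.56 Å long (0.16), N6-H6 is 1.53 Å long (0.17).

At 51% of that stretch the path is not yet at its end: the energy there lies 30.3 kcal/mol above the minimum at the product end of the path. The calculation gives a reaction energy of -58.2 kcal/mol in electronic energy between the minima at the two ends of the path at B3LYP-D3(BJ)/def2-SVP in the gas phase. With the geometries unchanged, a better level, ωB97M-V/def2-TZVP, gives this step a reaction energy of -68.3 kcal/mol.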